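Start with what sits on the reacting atoms in `[H]/N=[CH:8]/[O:2][NH:5]C>>[H]/N=[CH:8]/[N@@H+:5](C)[O-:2]`: C8 carries one hydrogen and a double bond to a nitrogen that bears a hydrogen of its own, O2 has two single bonds, one to C8 and one to N5, and N5 carries one hydrogen and a methyl group. The steps of one class all share one pattern of changing bonds between the same elements; in this step a carbon-nitrogen bond forms and a carbon-oxygen bond breaks; the members are steps that start from one molecule, taken from two public data sets and computed anew. For the class it counts which bonds change and which of them share an atom, nothing else in the molecule; no member has more than 10 non-hydrogen atoms. What are you looking at here? The reactant is a neutral open chain of five non-hydrogen atoms, and it carries no formal charges. Which bonds change? In the same step, C8-O2 breaks and N5-C8 forms, and you can see that the new bond joins the two neighbours of O2. What is new in the product, `[H]/N=[CH:8]/[N@@H+:5](C)[O-:2]`? C8 now bears N5 in the place of O2. N5 has four bonds, to C8, O2, hydrogen and the methyl group, and it bears a formal positive charge and a defined configuration as drawn. O2 is now bonded to N5 alone and bears a formal negative charge. Geometries from B3LYP-D3(BJ)/def2-SVP; on them electronic energies in the gas phase, barriers from the minimum at the reactant end of the path. +1.0 kcal/mol: by so much this step's barrier moves from M06-2X/def2-TZVP, 41.5 kcal/mol, to ωB97M-V/def2-TZVP, 42.5 kcal/mol. The class's own record, 120 steps computed alike: a median move of -2.3 kcal/mol, eight of ten from -3.1 kcal/mol to -0.2 kcal/mol: this step lies over the upper end of that span. The barrier at ωB97M-V/def2-TZVP of a next step computed alike is estimated by its barrier at M06-2X/def2-TZVP with the class's median added, give or take 2.1 kcal/mol: it held in eight of ten or more of these steps. Taken as it is, this step's barrier at M06-2X/def2-TZVP misses the one at ωB97M-V/def2-TZVP by 1.0 kcal/mol; the sum with the median, 39.2 kcal/mol, is 3.3 kcal/mol off, outside the allowance; on this step the median added makes the miss larger, not smaller. This step is itself among the 120 steps counted.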